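`C[N:3]1[C:7](=[O:5])[C:1](=O)[C:2](Cl)=[C:9]1c1ccc(F)cc1>>C/[N:3]=[C:9](\c1ccc(F)cc1)[C:2](Cl)=[C:1]=O.[C-:7]#[O+:5]`

`C[N:3]1[C:7](=[O:5])[C:1](=O)[C:2](Cl)=[C:9]1c1c(F)c(F)c(F)c(F)c1F>>C/[N:3]=[C:9](\c1c(F)c(F)c(F)c(F)c1F)[C:2](Cl)=[C:1]=O.[C-:7]#[O+:5]`

As drawn, from left to right, either reaction is a loss of carbon monoxide from a pyrrole-2,3-dione to an imidoylketene.

The single change between the two structures is the aryl ring on C9. In the 4-fluorophenyl member that ring has one fluorine, at the para position; in the pentafluorophenyl member all five free ring carbons carry fluorine. Everything else in the two drawings is identical. Each reactant is a five-membered ring made of N3, C7, C1, C2 and C9. N3 carries a methyl group, C7 and C1 are neighbouring carbonyl carbons, with O5 on C7, and C2 carries a chlorine and is double-bonded to C9.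

In both reactions two bonds break, N3-C7 and C7-C1, and the ring opens. That frees C7 with O5. In the freed fragment, C7-O5 rises to a triple bond; in the remaining chain, N3-C9 rises to a double bond, C2-C9 drops to a single bond and C1-C2 rises to a double bond.

The changed group stands on C9, and its own bond to C9 is untouched. C9 is an end of neither breaking bond, but it is directly attached to N3, which is an end of N3-C7. The products are an open-chain imidoylketene and carbon monoxide. In the imidoylketene, N3 keeps its methyl group, C9 keeps the aryl ring, and C2 keeps its chlorine and is joined to the ketene carbon C1.

Electronic energy and the level B3LYP-D3(BJ)/def2-SVP hold for every barrier here; two barriers that lie 1.0 kcal/mol or less apart count as too close to call; either member's barrier starts from the reactant at its lowest located minimum; both media are asked on one set of geometries, optimised in the gas phase. In the gas phase one finds a barrier of 50.7 kcal/mol for the 4-fluorophenyl member and of 48.2 kcal/mol for the pentafluorophenyl member; the pentafluorophenyl member's is the lower by 2.5 kcal/mol. For the 4-fluorophenyl member the barrier in a conductor-like polarizable continuum model of acetonitrile is 56.2 kcal/mol, for the pentafluorophenyl member it is 53.1 kcal/mol: the pentafluorophenyl member has the lower one, by 3.1 kcal/mol. The change from the gas phase to the conductor-like model of acetonitrile moves the 4-fluorophenyl member's barrier by +5.5 kcal/mol and the pentafluorophenyl member's by +4.9 kcal/mol; the gap between the two, counted as the pentafluorophenyl member's barrier less the 4-fluorophenyl member's, changes from -2.5 kcal/mol to -3.1 kcal/mol, by 0.6 kcal/mol. For the 202 pairs counted in this class, which 139 reactions make up, barriers move by 5.0 kcal/mol in the median, gaps by 0.7 kcal/mol, each taken without its sign; in eight of ten pairs the gap moves by 1.6 kcal/mol at most; the order that is called in the gas phase, in 139 pairs, stands in the conductor-like model of acetonitrile in 125, is turned round in none and is too close to call in 14; this pair is among those counted. When a further pair of the class is taken up, carry the gap over from the gas phase to the conductor-like model of acetonitrile unchanged and allow 1.6 kcal/mol, which covers eight cases of ten; the barriers themselves move at least twice as far: 5.0 kcal/mol in the median against 0.7 kcal/mol; what is counted is how the change of medium carries through a pair, not the error of the continuum model. This pair's gap moves by 0.6 kcal/mol, within the 1.6 kcal/mol that eight of ten keep; the order of the two holds, with the pentafluorophenyl member the lower in the gas phase as in the conductor-like model of acetonitrile.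

How often such an estimate holds was counted on some computed cases of the class; for further cases it may hold less often.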